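`COC[C:2](COC)=[C:5]=O.CO[C:7]#[CH:9]`

Which bonds between C2, C5, C7 and C9 have to be made, and which have to give way, in `COC[C:2](COC)=[C:5]=O.CO[C:7]#[CH:9]>>COC[C:2]1(COC)[C:5](=O)[CH:9]=[C:7]1OC`?

The step drawn here, read from left to right, is a [2+2] cycloaddition of a ketene with an alkyne to a cyclobutenone.

What stands on the left? Two molecules: the ketene `COC[C:2](COC)=[C:5]=O`, in which C2 is doubly bonded to C5 and C5 doubly bonded to oxygen, and the alkyne `CO[C:7]#[CH:9]`, in which C7 and C9 share a triple bond.

What stands on the right? One molecule, the cyclobutenone `COC[C:2]1(COC)[C:5](=O)[CH:9]=[C:7]1OC`, with a ring of four carbons.

Which bonds are new? C2-C7 forms, and C5-C9 forms. Each of the two joins a carbon of the ketene to a carbon of the alkyne.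

Which bonds give way? C2-C5 drops to a single bond, and C9-C7 drops to a double bond.

What sits at the reacting atoms? C2 carries two methoxymethyl groups and no hydrogen. C7 carries a methoxy group, and C9 carries a hydrogen. C5 carries the oxygen of the ketene, which is the carbonyl oxygen of the product. The new bond C2-C7 links the carbon with the two methoxymethyl groups to the carbon with the methoxy group, and the new bond C5-C9 links the carbonyl carbon to the carbon with the hydrogen.

A reaction energy here is the product side's energy less the reactant side's, taken between the separate, relaxed molecules of the two sides; the level is B3LYP-D3(BJ)/def2-SVP in the gas phase, for geometries and harmonic frequencies too; the class is one in which two molecules become one; 298.15 K, every species an ideal gas at 1 atm; the entropy term means minus the temperature times the entropy of the product side less that of the reactant side, so lost entropy shows as a plus.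

This step's reaction energy: -60.8 kcal/mol in electronic energy, -42.8 kcal/mol in free energy; the correction is +18.0 kcal/mol.

By itself the entropy term is +15.0 kcal/mol: of two molecules' translation and rotation only one molecule's is left in the product; the rest of the correction, +3.0 kcal/mol, is zero-point energy and thermal enthalpy.

Class aside, over 30,148 computed steps in which two molecules become one, none larger than 28 non-hydrogen atoms, the corrections have their median at +18.1 kcal/mol; +16.0 kcal/mol to +19.8 kcal/mol holds four in five; without a class to go by, the rule by the count of molecules gives the estimate: the electronic reaction energy plus 18.1 kcal/mol, with a margin of 2.1 kcal/mol. That margin comes from the classes counted, most of them cycloadditions, and does not hold for every class: many steps that join two molecules add only about 15 kcal/mol.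

The 108 steps counted for this class have their median correction at +16.4 kcal/mol, and four in five of the corrections lie between +15.1 kcal/mol and +18.1 kcal/mol; the step told here stands inside that range.

On a further step of the class the estimate of the reaction energy in free energy is its electronic reaction energy plus 16.4 kcal/mol, with a margin of 1.7 kcal/mol, and at least four in five of the counted corrections lie that near the median; the margins told here describe the correction's spread, not the reaction energy's accuracy.

For this step the count of molecules alone leads to -42.7 kcal/mol, the calculation to -42.8 kcal/mol: a gap of 0.1 kcal/mol, inside the count's margin of 2.1 kcal/mol.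

The class's rule, worked likewise: -60.8 kcal/mol plus 16.4 kcal/mol gives -44.4 kcal/mol, and that lies 1.6 kcal/mol from the computed -42.8 kcal/mol, inside the class's margin of 1.7 kcal/mol; on this step the rule by the count of molecules is the closer of the two.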